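Start with the two molecules in front of you. One is `[O:9]=[C:6]=[CH2:1]`: a methylene end, C1, joined to a central carbon, C6, which also carries the oxygen O9. The other is `O=[C:2](O)[NH2:8]`: a carbon, C2, that holds an oxygen, a hydroxyl group and the amino nitrogen N8. The product is `O=[C:2](O)[CH2:1][C:6](=[O:9])[NH2:8]`. What has happened between the drawings? Trace the labels. In the product C1 is bonded to C2, so C1-C2 forms. N8 now sits on C6, so C6-N8 forms. And N8 is gone from C2, so C2-N8 breaks. In effect the pair C1 and C6 has been slipped in between C2 and N8.

Now look at the bond inside that pair. C1-C6 is drawn double in the reactant and single in the product, so C1-C6 drops to a single bond. O9 stays on C6 throughout and ends as the oxygen of the amide group.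

Which atoms have to meet at the saddle point? C1, C6, N8 and C2, and you can see that they close a ring of four atoms; O9 hangs outside that ring.

How high is the climb? A word on conventions comes before the number: energies are given in electronic energy at ωB97M-V/def2-TZVP//B3LYP-D3(BJ)/def2-SVP in the gas phase, unless something else is named, and a barrier is counted from the complex of the two partners. For this reaction the calculation finds a barrier of 46.8 kcal/mol in electronic energy above the complex of the two partners at ωB97M-V/def2-TZVP//B3LYP-D3(BJ)/def2-SVP in the gas phase. And what lies at the other end? The same path has a reaction energy of -26.7 kcal/mol in electronic energy between the minima at the two ends of the path at ωB97M-V/def2-TZVP//B3LYP-D3(BJ)/def2-SVP in the gas phase. As for where the top lies along the path, the saddle point is central.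

Now imagine you had only the drawings and a set of related reactions. What do the members share?

What makes these reactions one class: C1-C2 and C6-N8 form, C2-N8 breaks, and C1-C6 and C6-O9 change their bond order; two reactant molecules; the RGD1 data set, computed anew at B3LYP-D3(BJ)/def2-SVP. Nothing else is shared by rule. The numbers of the class are counted over 47 of the reactions of this class from the RGD1 data set that we have computed anew, each with a path of our own that joins its two ends.

Where do their barriers lie? The anchor is a median barrier of the class of 56.5 kcal/mol in electronic energy above the complex of the two partners. Toward the bottom of the spread you find a 10th-percentile barrier of the class of 45.6 kcal/mol.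

What does the card say for our case, and how good is that? In the comparison, the class card's estimate of 56.7 kcal/mol for the barrier in electronic energy above the complex of the two partners at ωB97M-V/def2-TZVP//B3LYP-D3(BJ)/def2-SVP in the gas phase, made without this reaction, came out 9.9 kcal/mol too high. How does the card do over its own set? The count comes out as a mean absolute error of 7.3 kcal/mol for the card's own estimate of the barrier in electronic energy (the median of the other members), each member left out in turn.

Last, the lengths in the ring of four. Take the carbon-carbon bond, C1-C2. The set has a median C1-C2 length of 1.78 Å at the transition states of the class, and the class card's estimate of 1.78 Å for C1-C2 at the transition state, made without this reaction, came out 0.24 Å too short. The optimised structure has C1-C2 at 2.02 Å at the transition state.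

What about the bond from nitrogen to C6? Here the set has a median C6-N8 length of 2.02 Å at the transition states of the class and a 90th-percentile C6-N8 length of 2.13 Å. For our reaction, the class card's estimate of 2.02 Å for C6-N8 at the transition state, made without this reaction, came out 0.41 Å too long.

And the bond that N8 gives up? The set reaches a 90th-percentile C2-N8 length of 1.61 Å at the transition states of the class, and the class card's estimate of 1.54 Å for C2-N8 at the transition state, made without this reaction, came out 0.05 Å too short. How do the two bonds at N8 stand to one another in our own saddle point? There, C6-N8 at the transition state, 1.61 Å, and C2-N8, 1.59 Å, are about the same.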